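`c1coc([CH2:4]/[CH:5]=[CH:2]\[CH:10]=[CH:3]/[CH:6]=[CH2:11])n1>>c1coc(/[CH:4]=[CH:5]/[CH:2]=[CH:10]\[CH:3]=[CH:6]/[CH3:11])n1`

`C1CC([CH2:4]/[CH:5]=[CH:2]\[CH:10]=[CH:3]/[CH:6]=[CH2:11])C1>>C1CC(/[CH:4]=[CH:5]/[CH:2]=[CH:10]\[CH:3]=[CH:6]/[CH3:11])C1`

Taken from left to right as drawn, the one reaction is a [1,7]-sigmatropic hydrogen shift and so is the other.

The single change between the two structures is one group: the oxazol-2-yl member carries a five-membered ring of three carbon atoms, one oxygen and one nitrogen, and the cyclobutyl member carries a four-membered ring of carbon atoms in that place. On the left-hand side of either reaction stands an open carbon chain running from C4 through C5, C2, C10, C3 and C6 to C11, with double bonds at C5-C2, C10-C3 and C6-C11; C4 is a methylene carbon that holds H4, and C11 is a methylene end. On the right-hand side stands an isomer in which C11 is a methyl end holding the former H4 and C4 bears one hydrogen. In both members, H4-C11 forms and H4-C4 breaks. C4-C5, C2-C10 and C3-C6 each rise to a double bond, and C5-C2, C10-C3 and C6-C11 each drop to a single bond. The changed group is bonded through a ring carbon directly to C4 on both sides, and so sits on an atom whose bonds change: a saturated carbon on the left-hand side, one end of the double bond C4-C5 on the right-hand side.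

Lower means further towards the negative; at 1.0 kcal/mol or less apart, two reaction energies are too close to call; only the level changes; the reaction energies stay electronic and in the gas phase; reactants and products keep the structures optimised at B3LYP-D3(BJ)/def2-SVP, at whichever level their energy is computed; right-hand side less left-hand side, taken between the reactant and the product, each at its lowest located minimum: that is either member's reaction energy.

At B3LYP/def2-SVP the oxazol-2-yl member shows a reaction energy of -10.2 kcal/mol, the cyclobutyl member one of -4.7 kcal/mol; the two differ by 5.5 kcal/mol, with the oxazol-2-yl member the lower.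

The oxazol-2-yl member has a reaction energy of -9.0 kcal/mol at B3LYP-D3(BJ)/def2-SVP, the cyclobutyl member one of -3.4 kcal/mol; the two differ by 5.6 kcal/mol, with the oxazol-2-yl member the lower.

On paper, the cyclobutyl member's reaction forwards and the oxazol-2-yl member's backwards add up to an exchange, whose energy is the cyclobutyl member's reaction energy less the oxazol-2-yl member's.

As the level changes, the oxazol-2-yl member's reaction energy shifts by +1.2 kcal/mol, the cyclobutyl member's by +1.3 kcal/mol; the difference reads +5.5 kcal/mol at B3LYP/def2-SVP and +5.6 kcal/mol at B3LYP-D3(BJ)/def2-SVP and so changes by 0.1 kcal/mol.

In this class, where 164 pairs of 66 reactions are counted, this change of level shifts a reaction energy by 1.1 kcal/mol and the difference within a pair by 0.3 kcal/mol, median sizes; in eight pairs out of ten the difference changes by at most 0.7 kcal/mol; 92 pairs can be ranked at B3LYP/def2-SVP, and at B3LYP-D3(BJ)/def2-SVP the ranking is unchanged in 82, reversed in none and lost, as too close, in 10; this pair is part of that count.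

On a further pair from this class, the difference at B3LYP/def2-SVP is kept as the estimate at B3LYP-D3(BJ)/def2-SVP, with 0.7 kcal/mol either way covering eight cases out of ten; in 82 of the 92 ranked pairs the lower member stays the same; single reaction energies are shifted at least twice as much, 1.1 kcal/mol against 0.3 kcal/mol in the median; the accuracy of either level is not what these counts test.

Held against that rule, this pair's difference changes by 0.1 kcal/mol, within the rule's 0.7 kcal/mol; and the oxazol-2-yl member keeps the lower reaction energy from B3LYP/def2-SVP to B3LYP-D3(BJ)/def2-SVP.

How often such an estimate holds was counted on some computed cases of the class; for further cases it may hold less often.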